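How high does the barrier stand when a ring system turns about the single bond that joins it to a chlorophenyl ring, with groups on both sides of that bond? The drawings give the setting: `N[c:2]1oc2cc(-c3ccc(OC)cc3)cc([O:1]C(C)=O)[c:6]2[c:8]1-[c:3]1[c:5](Cl)ccc[cH:4]1`, case A, is a benzofuran with an amino group on its furan ring, an acetoxy group on its benzene ring and a methoxyphenyl substituent, and `[cH:15]1c(ccc2[nH]c([c:10]([c:18](-[c:9]3[c:14]([Cl:16])ccc[cH:11]3)[c:13]21)[NH2:12])=O)Cl`, case B, is a chloroquinolinone with an amino group beside the ring carbonyl. Each shows a biaryl-type turn through the plane. Both drawings attach the chlorophenyl ring to a carbon of the heterocycle. They part in that heterocycle, a furan ring in case A and a pyridone ring in case B, and in the ring carbon next to the fusion, which carries the acetoxy oxygen O1 in case A and H15 in case B. The source of geometries and energies is OrbMol v2, which is a neural network potential. Reading outward from each moving bond gives the neighbours. Around C8-C3 of case A, C2 bears an amino group, C6 belongs to a fused ring, C4 bears a hydrogen and C5 bears a chlorine. In the flat form of case A C6 lines up with C4, and C2 with C5. Around C18-C9 of case B, C14 bears a chlorine, C11 bears a hydrogen, C10 bears an amino group and C13 belongs to a fused ring. Going through the plane brings C10 of case B past C11 and C13 past C14. The potential stands in for ωB97M-V/def2-TZVPD. The geometry along each path comes first. The twist of one ring against the other of case A moves from about 60° through 6° at the saddle to about 70°. The twist of one ring against the other of case B is about 75° in the first minimum, 19° in the transition structure and about 75° in the second minimum. Energies are gas-phase electronic energy, measured from the first minimum. The computed paths give a 20.7 kcal/mol barrier for case A and a climb of 33.3 kcal/mol to the saddle point for case B. Each barrier comes from one starting conformer only. End minus start of case A is 0.5 kcal/mol, too little to call one the lower. End minus start of case B is 0.3 kcal/mol, too little to call one the lower. At the transition state, where C6 of case A meets C4, O1···H4 is down to 1.95 Å. Where C10 of case B passes C11, N12···H11 closes to 2.15 Å in the transition structure. Where C13 of case B passes C14, H15···Cl16 closes to 2.38 Å in the transition structure. At the transition state C18-C9 of case B comes to 1.51 Å; it is 1.49 Å in the first minimum and 1.49 Å in the second minimum. One saddle point was located per molecule, and others may exist. The angle C18-C9-C11 of case B reads 115° at the transition state, against 120° in the first minimum and 120° in the second minimum. The torsion angle C10-C18-C9-C14 of case B is 167° at the saddle. The barrier of case B is 12.6 kcal/mol higher than that of case A. Away from the moving part, case A also carries the methoxyphenyl group and case B a chlorine on its benzene ring. These are different molecules, so a gap in barrier need not come from the axis alone.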